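Two bonds have to be made in `C=C[C:4]#[N+:1][O-:8].COC[C:7](C)=[S:5]>>C=C[C:4]1=[N:1][O:8][C@:7](C)(COC)[S:5]1`: C4-S5 forms between the nitrile carbon of the first molecule and the sulfur of the second, and O8-C7 forms between the oxygen of the first molecule and the thiocarbonyl carbon of the second. Nothing is broken outright in the drawing: C4-N1 drops to a double bond and S5-C7 drops to a single bond. The first molecule is a nitrile oxide, drawn with a triple bond between C4 and N1, a formal positive charge on N1 and a formal negative charge on O8. Its one substituent is a vinyl group on C4. The second molecule is a thioketone with a double bond between C7 and S5. C7 carries a methyl group and a methoxymethyl group, and the ether oxygen of the latter stands one methylene away from C7. New in the product is a ring of five atoms, made up of C4, N1, O8, C7 and S5. N1 and O8 carry no formal charge there, and C7 is a saturated carbon with four different substituents, drawn with one configuration.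

34 reactions that we have computed ourselves make up a card (a summary in numbers, counted over reactions of one class) of this reaction's class: each is, as drawn, a 1,3-dipolar cycloaddition of a nitrile oxide to a thiocarbonyl group; all of them pair a nitrile oxide with a thioaldehyde whose thioformyl group stands on a saturated carbon or an aromatic ring, or a thioketone; their size: 11 to 21 non-hydrogen atoms in all. At ωB97M-V/def2-TZVP//B3LYP-D3(BJ)/def2-SVP in the gas phase, all energies are electronic; a barrier counts from the separated molecules. Half of the card's barriers lie under 3.5 kcal/mol, half over it; the middle eight tenths reach from 1.7 kcal/mol to 5.5 kcal/mol. As an estimate for a member left out, the median of the others has a mean absolute error of 1.2 kcal/mol; for 79% of the members it lies within two kcal/mol. The estimate for this reaction is 3.6 kcal/mol: the median of the members beside it. Computed, this reaction's barrier comes to 3.3 kcal/mol. Among the card's barriers this one lies inside the span that holds eight of ten. The estimate stands 0.3 kcal/mol too high, which is smaller than the 1.2 kcal/mol that the card errs by on the mean. At the saddle point, C4-S5: between 2.35 Å and 2.49 Å in eight of ten of the card's reactions, 2.43 Å by the card's estimate, 2.49 Å in the calculation; O8-C7: between 2.34 Å and 2.57 Å in eight of ten of the card's reactions, 2.49 Å by the card's estimate, 2.31 Å in the calculation.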